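`COC(=O)[C:9]#[N+:4][N-:2]C.C=[C:6]=[CH2:5]`

A methyl ester sits on C9 and a methyl group on N2 of the nitrile imine, while the allene carries nothing but hydrogen on its two end carbons: `COC(=O)[C:9]#[N+:4][N-:2]C.C=[C:6]=[CH2:5]>>C=[C:6]1[N:2](C)[N:4]=[C:9](C(=O)OC)[CH2:5]1`. As drawn, from left to right, this step is a 1,3-dipolar cycloaddition of a nitrile imine to an alkene.

The nitrile imine `COC(=O)[C:9]#[N+:4][N-:2]C` is a chain of three reacting atoms, C9, N4 and N2, with C9 triple-bonded to N4. N4 carries the formal positive charge and N2 the formal negative charge. C9 has no hydrogen: its one substituent is the ester group, joined through the carbonyl carbon. N2 has the methyl group as its one substituent. The allene `C=[C:6]=[CH2:5]` is three carbons in a row joined by two double bonds. C6 is the middle carbon and bears no hydrogen. C5 is a methylene end, and the other end is a methylene group with no label. As drawn the two double bonds of the allene are alike, and C5-C6 is the one that reacts.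

Two bonds form. C9-C5 joins the carbon end of the nitrile imine to a methylene end of the allene, and N2-C6 joins the nitrogen end to the middle carbon. C9-N4 drops to a double bond. C5-C6 drops to a single bond. The other double bond of the allene stays as drawn. The product `C=[C:6]1[CH2:5][C:9](C(=O)OC)=[N:4][N:2]1C` holds a new five-membered ring of N2, N4, C9, C5 and C6, and both formal charges are gone. C9 now bears the ester group and a double bond to N4, C5 is a ring methylene, N2 bears its methyl group, and C6 bears an exocyclic methylene.

Both barriers are electronic energies in the gas phase, counted from the separated molecules, on geometries from B3LYP-D3(BJ)/def2-SVP. The barrier of this step: 10.8 kcal/mol at B3LYP/def2-SVP; 4.9 kcal/mol at B3LYP-D3(BJ)/def2-SVP; the move, -5.9 kcal/mol. Among the 175 steps of its class computed alike the median move is -6.6 kcal/mol; between -8.0 kcal/mol and -5.7 kcal/mol lie eight of ten: this step lies inside that span. Add the class's median to a barrier at B3LYP/def2-SVP: in eight of ten or more of these steps the sum lay within 1.4 kcal/mol of the barrier at B3LYP-D3(BJ)/def2-SVP; on a next step of the class allow for as much. On this step itself 10.8 kcal/mol with the median added gives 4.2 kcal/mol, 0.7 kcal/mol from the 4.9 kcal/mol at B3LYP-D3(BJ)/def2-SVP: within that allowance; with nothing added the two barriers lie 5.9 kcal/mol apart; this step is itself among the 175 steps counted.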